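Which bonds have to be made and broken in `[H]/N=[C:5](/C)[C:4](=C)[C:7](=O)[NH2:3]>>[H]/N=[C:5](/C)[NH2:3].C=[C:4]=[C:7]=O`, and how far does the barrier of this step depend on the calculation behind it?

The class of this step gathers steps that start from one molecule, drawn from two public data sets and recomputed alike, in each of which, as here, a carbon-nitrogen bond forms, a carbon-carbon bond breaks, a carbon-nitrogen bond breaks and a carbon-carbon single bond becomes a double bond. The sorting looks at the changing bonds and at which of them share an atom, at nothing beyond in the molecule; the members hold up to 10 non-hydrogen atoms.

C5-N3 has to form, and C4-C5 and C7-N3 have to break. The reactant `[H]/N=[C:5](/C)[C:4](=C)[C:7]([NH2:3])=O` is an open chain. C5 is an imine carbon: it bears a methyl group, a double bond to a nitrogen that carries one hydrogen, and a single bond to C4. C4 bears a methylene end through a double bond and has single bonds to C5 and C7. C7 is the carbonyl carbon of a primary amide, bonded to its oxygen and to the amino nitrogen N3, which carries two hydrogens. Along the chain, C7 and C4 lie between N3 and C5. At the saddle point the reacting atoms C4, C5, C7 and N3 form a ring of four atoms. The one molecule comes apart into two products. In the amidine `[H]/N=[C:5](/C)[NH2:3]` the new bond is C5-N3: C5 now bears the amino nitrogen, the imine nitrogen and the methyl group. In `C=[C:4]=[C:7]=O` C7-C4 rises to a double bond: C4 now bears two double bonds, one to its methylene end and one to C7, and C7 bears two double bonds, one to C4 and one to its oxygen.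

Both barriers are electronic energies in the gas phase, counted from the minimum at the reactant end of the path, on geometries from B3LYP-D3(BJ)/def2-SVP. 85.6 kcal/mol at M06-2X/def2-TZVP, 86.3 kcal/mol at ωB97M-V/def2-TZVP: this step's barrier moves by +0.7 kcal/mol between the two. Of its class 419 steps are computed alike: for them that move has a median of +0.1 kcal/mol, and eight of ten lie between -1.2 kcal/mol and +1.2 kcal/mol: this step lies inside that span. A small median move, +0.1 kcal/mol: the allowance is what to mind; what carries over to a next step computed alike is the barrier at M06-2X/def2-TZVP plus the class's median, with an allowance of 1.3 kcal/mol, as an estimate of the barrier at ωB97M-V/def2-TZVP: in the class itself that held for eight of ten or more of the steps. If nothing is added, this step's barrier at M06-2X/def2-TZVP is 0.7 kcal/mol off the one at ωB97M-V/def2-TZVP; once the median is added the distance is 0.6 kcal/mol (the sum: 85.7 kcal/mol): within the allowance. This step is itself among the 419 steps counted.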